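Question: for the exchange `[H]/N=[CH:4]\C.[H]/N=[C:8](\C)[O:6]C>>C[OH:6].[H]/N=[C:4](C)/[C:8](C)=N/[H]`, how high is the barrier, and what does the transition state look like?

The forecaster could see the two reactants, `[H]/N=[CH:4]\C` and `[H]/N=[C:8](\C)[O:6]C`, the two products, `C[OH:6]` and `[H]/N=[C:4](C)/[C:8](C)=N/[H]`, and the four bonds that change. It could see no energy, no length and no bond order from the calculation. Read off the drawn structures, C4 carries H4 in the first reactant, and C8 carries the methoxy oxygen O6 in the second. C8-C4 forms and O6-H4 forms, while C4-H4 breaks and C8-O6 breaks. The four reacting atoms C4, H4, O6 and C8 make up a ring of four atoms at the transition state.

The forecaster reasoned that the hydrogen on C4 is not acidic. It thought that C4 is an electrophilic carbon, and that it should therefore be poorly suited to attack C8, which the forecaster judged to be electrophilic as well. The forecaster argued that the methoxy group would be a poor leaving group without anything around it to take up charge, and that it could depart only as it picks up H4. The forecaster assumed in addition that the second reactant would give up the conjugation of the oxygen lone pair with its carbon-nitrogen double bond. From these points the forecaster concluded that the barrier should be very high. For the geometry, the forecaster pictured O6 pulling H4 off C4. It expected the hydrogen to sit roughly between the two atoms, with both of its distances clearly away from bonded values. The forecaster thought that the energy change overall would give little bias to either side, and it guessed a central transition state.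

The saddle point and the energies are the RGD1 data set's: electronic energies at B3LYP-D3/TZVP in the gas phase, each side as the set optimised it, each molecule on its own. The set assigned the saddle point to this reaction with a trained classifier and reports no path followed from it at a DFT level. Bond orders (Wiberg, IAO basis) and IAO charges are ours, at B3LYP-D3(BJ)/def2-SVP on the set's geometries.

The hydrogen comes up at once, and the optimised saddle point has C4-H4 at 1.50 Å at the transition state. On this breaking bond, the forecast of 1.40 Å for C4-H4 came out 0.10 Å too short, which counts as a hit. The other contact of H4 is to oxygen, where the structure shows O6-H4 at 1.14 Å. The forecast of 1.25 Å for O6-H4 came out 0.11 Å too long, which counts as a hit. The two heavy-atom contacts of the ring appear as C8-C4 at 2.15 Å and C8-O6 at 1.79 Å.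

Bond orders tell how far each bond has come: C4-H4 stands at 66% of its change in bond order, and C8-C4 stands at 33% of its change in bond order. For the two bonds to oxygen, O6-H4 and C8-O6 are about equally far along at the transition state. Over the whole ring, the four forming and breaking bonds have made 52% of their change in bond order on average at the transition state. As to where the saddle point lies, the blind forecast that the transition state would be central holds: the saddle point is central.

Now the energies. The two sides differ by a 3.4 kcal/mol reaction energy. The back reaction faces a 74.7 kcal/mol reverse barrier above the separate products. In the forward direction the calculation finds a barrier of 78.1 kcal/mol above the separate reactants. The blind forecast of 85.0 kcal/mol for the barrier came out 6.9 kcal/mol too high.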